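Student: When a hydrogen moves from a carbon to a heteroatom, what does each barrier read, kind of energy by kind of energy, from the electronic energy to the free energy?

Tutor: Let us draw both reactions and look at them. The first reaction is `C[C@@H:9]([C:1]#[N:11])[C:12](=O)[CH3:8]>>C[CH:9]=[C:1]=[NH:11].O=[C:12]=[CH2:8]`, and the second reaction is `[H]/N=C1/C[O:2][C@H:6](C)[O:3]1>>[H]/N=C(/C[OH:2])[O+:3]=[C-:6]C`. They share no molecule, and we take them one at a time.

Begin with the first reaction. What goes in is `C[C@@H:9]([C:1]#[N:11])[C:12](=O)[CH3:8]`, an open chain. Its central carbon, C9, carries four groups: a methyl group, a hydrogen, the cyano group made of C1 and N11, and an acetyl group whose carbonyl carbon is C12. The methyl end of the acetyl group is C8, and one of its three hydrogens is H8. Now follow the atoms round: N11, C1, C9, C12, C8, H8. H8 moves from C8 to the nitrogen end of the cyano group: C8-H8 breaks and N11-H8 forms. The chain is cut in the middle, where C9-C12 breaks. That makes two bonds that break and one that forms. On the two sides of the cut, C12-C8 rises to a double bond and C9-C1 rises to a double bond. The triple bond of the cyano group is drawn as a double bond in the product. At the saddle point the reacting atoms form a ring of six atoms. Two molecules come out: `C[CH:9]=[C:1]=[NH:11]`, a ketenimine with a new nitrogen-hydrogen bond and two double bonds that meet at C1, and `O=[C:12]=[CH2:8]`, which is ketene. The stereocentre at C9 is gone, for C9 now has three neighbours. How high does the barrier of this fragmentation stand?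

All barriers here stand at ωB97M-V/def2-TZVP on geometries from B3LYP-D3(BJ)/def2-SVP in the gas phase; each barrier is counted from the minimum at the reactant end of the path. A frequency calculation at B3LYP-D3(BJ)/def2-SVP gives the zero-point and thermal terms; the temperature is 298.15 K. The first reaction's barrier in kcal/mol: electronic energy 73.3; with zero-point energy 68.3; enthalpy 68.2; free energy (harmonic, 1 atm) 68.8; free energy (low modes after Grimme, 1 M) 68.5.

Now the second reaction. What goes in is `[H]/N=C1/C[O:2][C@H:6](C)[O:3]1`. It is a ring of five atoms, three carbons and two oxygens. One ring carbon bears an imine nitrogen outside the ring, with a hydrogen on it, and the ring carbon next to it is a methylene group. C6 is bonded to both ring oxygens, O2 and O3, and it carries a methyl group and H6. O2 is the oxygen joined to the methylene group, and O3 is the oxygen joined to the imine carbon. H6 moves from C6 to its neighbour O2: C6-H6 breaks and O2-H6 forms. C6-O2 breaks too, and the ring opens there. C6-O3 rises to a double bond. Again two bonds break and one forms. At the saddle point three of the four named atoms form a ring, and one bond that changes lies outside it. What comes out is a single open chain, `[H]/N=C(/C[OH:2])[O+:3]=[C-:6]C`. It ends in a hydroxyl group that was not there at the start. O3 carries a formal positive charge and C6 a formal negative one, and C6 keeps the methyl group and O3 as its neighbours. The imine group is drawn the same on both sides.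

From electronic energy to free energy, the second reaction's barrier in kcal/mol reads 76.6 (electronic energy), 71.1 (zero-point energy added), 71.6 (enthalpy), 70.4 (free energy, harmonic, 1 atm), 70.5 (free energy, low modes after Grimme, 1 M). A move of the standard state from 1 atm to 1 M changes neither free-energy barrier: one species goes in and one saddle point comes out in each reaction. The low modes' treatment after Grimme moves the first reaction's barrier by -0.3 and the second's by +0.1 kcal/mol in the last step, apart from the standard state.

Now the two side by side: the first reaction turns one molecule into two, the second reaction one into one; in both a hydrogen is among the atoms whose bonds form or break. The drawings show some likenesses. Each reaction starts from one neutral molecule with a carbon stereocentre that bears a methyl group. In each a hydrogen leaves a carbon and ends on a heteroatom, and one bond between heavy atoms is cut. The differences are several. The hydrogen ends on nitrogen in the fragmentation and on oxygen in the ring opening. In the fragmentation it crosses a ring of six atoms at the saddle point; in the ring opening it goes to the atom next door. The bond that is cut joins two carbons in one case, a carbon and an oxygen in the other. The fragmentation starts from a chain and gives two molecules drawn with no formal charges; the ring opening starts from a ring and gives a chain drawn with two.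

For the fragmentation that carries hydrogen from carbon to nitrogen, among the 195 reactions in which one molecule ends as more, where a hydrogen goes from carbon to nitrogen, the zero-point step has a median of -4.3 and its first and last tenth at -5.5 and -3.4 kcal/mol: the first reaction's, -5.0 kcal/mol, lies between these two tenths. For the ring opening that carries hydrogen from carbon to oxygen, among the 168 reactions in which one molecule stays one, where a hydrogen goes from carbon to oxygen, the zero-point step has a median of -3.7 and its first and last tenth at -4.3 and -2.4 kcal/mol: the second reaction's, -5.5 kcal/mol, lies below the first. With fragmentation and ring opening next to each other, zero-point energy shifts the first reaction's barrier by -5.0 and the second's by -5.5 kcal/mol: the two steps are about the same. As for the bonds to hydrogen in the keto nitrile and in the ring, above 2,500 cm-1 the first reaction has seven modes in the reactant and six at the saddle point, the second seven and six; in both the first count equals the number of bonds to hydrogen atoms. In the two hydrogen transfers, of the two zero-point steps the modes above 2,500 cm-1 give -4.3 in the first reaction and -4.8 kcal/mol in the second, about the same; all other modes together give -0.7 and -0.7 kcal/mol. For pairs of a fragmentation with a rearrangement, in 65 of 100 pairs of this kind the zero-point step is the lower for the reaction whose molecule ends as more; in this pair the two steps are about the same. Between the fragmentation and the ring opening, in electronic energy the second reaction's barrier is the higher by 3.3 kcal/mol, in free energy (low modes after Grimme, 1 M) by 2.0 kcal/mol: the gap has shrunk by 1.3 kcal/mol.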